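In `[CH:2]#[CH:1].CC(=O)OCO[BH:4]OCOC(C)=O>>CC(=O)OCO[B:4](OCOC(C)=O)[CH:2]=[CH2:1]` the bonds to make are C2-B4 and C1-H4, and the bond to break is B4-H4. The step drawn here, read from left to right, is a hydroboration of an alkyne by a free monomeric borane, boron and hydrogen adding to one side over four centres. One reactant is ethyne, `[CH:2]#[CH:1]`, in which C1 and C2 are joined by a triple bond and each carbon atom carries one hydrogen atom. The two carbon atoms are equivalent as drawn, so the labels only record which of them receives boron. The other reactant, `CC(=O)OCO[BH:4]OCOC(C)=O`, is a neutral boron compound with no ring. Its boron atom B4 has three neighbours: H4, the only hydrogen on boron, and two oxygen atoms. Each of these oxygen atoms leads through a methylene carbon to a further oxygen atom, which is the single-bonded oxygen of an acetate group, with its carbonyl group and its methyl group. The two substituents on B4 are thus identical acetoxymethoxy groups, and the chain of each one is open. In the product, `[CH2:1]=[CH:2][B:4](OCOC(C)=O)OCOC(C)=O`, C2-C1 drops to a double bond. C2 now bears B4 and one hydrogen atom, C1 bears the former H4 and one further hydrogen atom as a methylene end, and B4 has three neighbours in C2 and the two oxygen atoms. Both barriers are electronic energies in the gas phase, counted from the separated molecules, on geometries from B3LYP-D3(BJ)/def2-SVP. 22.1 kcal/mol at B3LYP-D3(BJ)/def2-SVP, 26.8 kcal/mol at ωB97M-V/def2-TZVP: this step's barrier moves by +4.7 kcal/mol between the two. In its class 126 steps are computed alike, median move +2.0 kcal/mol; between +1.1 kcal/mol and +3.4 kcal/mol fall eight of ten moves: this step lies over the upper end of that span. On a next step computed alike the B3LYP-D3(BJ)/def2-SVP barrier and the class's median together estimate the barrier that ωB97M-V/def2-TZVP would give, allowance 1.4 kcal/mol: among the steps counted the allowance covered eight of ten or more. If nothing is added, this step's barrier at B3LYP-D3(BJ)/def2-SVP is 4.7 kcal/mol off the one at ωB97M-V/def2-TZVP; the median puts the sum at 24.1 kcal/mol, a distance of 2.7 kcal/mol: outside the allowance. This step is itself among the 126 steps counted.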